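Two bonds have to break and two have to form in `CCC[CH2:6][OH:3].COC[CH:7]=[O:1]>>CCC[CH:6]=[O:3].COC[CH2:7][OH:1]`: H6-C6 and O3-H3 break, H6-C7 and H3-O1 form. H6 travels from C6 to C7, and H3 travels from O3 to O1. As drawn, C6-O3 rises to a double bond and C7-O1 drops to a single bond. The step drawn here, read from left to right, is an uncatalysed transfer of two hydrogens from an alcohol to a carbonyl group.

Before anyone quotes a height for this saddle point, what has to be known? Which kind of energy is meant, and from which zero is it counted? Does the figure stay put when the kind of energy changes, and how far does it move when the zero changes?

Any height needs a convention: unless something else is named, an energy here is an electronic energy at ωB97M-V/def2-TZVP on geometries from B3LYP-D3(BJ)/def2-SVP in the gas phase, and a barrier is counted from the separated molecules. The saddle point of the step carries a barrier of 25.0 kcal/mol at ωB97M-V/def2-TZVP//B3LYP-D3(BJ)/def2-SVP in the gas phase, in electronic energy, above the separated molecules.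

What does that bare figure become once zero-point energy comes in? The calculation has a barrier of 22.3 kcal/mol at ωB97M-V/def2-TZVP//B3LYP-D3(BJ)/def2-SVP in the gas phase, in electronic energy with zero-point energy, above the separated molecules. The next kind to ask about is enthalpy, which comes with a barrier of 21.7 kcal/mol at ωB97M-V/def2-TZVP//B3LYP-D3(BJ)/def2-SVP in the gas phase, in enthalpy, above the separated molecules. A sceptic then asks for the free energy, and the step shows a barrier of 33.9 kcal/mol at ωB97M-V/def2-TZVP//B3LYP-D3(BJ)/def2-SVP in the gas phase, in free energy (harmonic, 1 atm), above the separated molecules. What of the low modes? Their other treatment brings a barrier of 35.2 kcal/mol at ωB97M-V/def2-TZVP//B3LYP-D3(BJ)/def2-SVP in the gas phase, in free energy (low modes after Grimme, 1 atm), above the separated molecules.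

One choice remains open within the free energy. The standard state of a free energy is the reference concentration, or pressure, at which every species is taken to stand. What happens when that reference is changed? The harmonic treatment then gives a barrier of 32.0 kcal/mol at ωB97M-V/def2-TZVP//B3LYP-D3(BJ)/def2-SVP in the gas phase, in free energy (harmonic, 1 M), above the separated molecules. The low-mode treatment gives a barrier of 33.3 kcal/mol at ωB97M-V/def2-TZVP//B3LYP-D3(BJ)/def2-SVP in the gas phase, in free energy (low modes after Grimme, 1 M), above the separated molecules.

All of these figures count from the separated molecules. Two partners also offer a second zero, the complex that they form, and what does the count look like from there? In electronic energy the step has a barrier of 32.2 kcal/mol at ωB97M-V/def2-TZVP//B3LYP-D3(BJ)/def2-SVP in the gas phase, in electronic energy, above the complex of the two partners. In free energy it has a barrier of 30.9 kcal/mol at ωB97M-V/def2-TZVP//B3LYP-D3(BJ)/def2-SVP in the gas phase, in free energy (harmonic, 1 M), above the complex of the two partners.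

How far apart do the two zeros lie with the method that made the geometries? Counted from the complex of the two partners the barrier in electronic energy at B3LYP-D3(BJ)/def2-SVP in the gas phase is 10.4 kcal/mol higher than counted from the separated molecules. One caution: in a basis of this size each partner borrows the other's basis functions once the two are close, which lowers the complex and the transition state by a few kcal/mol against the separated molecules (basis-set superposition).

Where, then, does the step lead, once H6 and H3 have arrived? The step has a -2.7 kcal/mol reaction energy at ωB97M-V/def2-TZVP//B3LYP-D3(BJ)/def2-SVP in the gas phase, in electronic energy, between the minima at the two ends of the path. The geometry calculation has a -2.4 kcal/mol reaction energy at B3LYP-D3(BJ)/def2-SVP in the gas phase, in electronic energy, between the minima at the two ends of the path.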